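`c1cc([C@@H:3]2[CH:5]=[CH:6][CH2:1][N:8]=[N:4]2)co1>>c1cc(/[CH:3]=[CH:5]\[CH:6]=[CH2:1])co1.[N:4]#[N:8]`

`O=[N+]([O-])c1cccc([C@H:3]2[CH:5]=[CH:6][CH2:1][N:8]=[N:4]2)c1>>O=[N+]([O-])c1cccc(/[CH:3]=[CH:5]\[CH:6]=[CH2:1])c1.[N:8]#[N:4]`

One class holds both reactions shown: taken from left to right as drawn, either one is a retro-Diels-Alder loss of dinitrogen from a 3,6-dihydropyridazine to a diene.

The single change between the two structures is the group on C3: the 3-furyl member carries a 3-furyl ring there, and the 3-nitrophenyl member carries a 3-nitrophenyl ring. The left-hand side of each reaction is one molecule, built on a six-membered ring with two adjacent nitrogen atoms. That ring runs through C3, C5, C6, C1, N8 and N4, with double bonds at C5-C6 and N8-N4. The right-hand side of each reaction is two molecules: an open-chain diene that bears the group, and dinitrogen.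

The bond changes are the same in both members. C3-N4 and C1-N8 break, which leaves N4 and N8 with no bond to carbon. C3-C5 rises to a double bond, and C6-C1 rises to a double bond. C5-C6 drops to a single bond, and N8-N4 rises to a triple bond.

On the left-hand side the group sits directly on C3, an atom whose bond to N4 breaks. On the right-hand side it sits on the same atom, now one end of the diene, with the methylene carbon C1 at the other end. In the 3-nitrophenyl member, the nitro group stands one ring carbon away from the ring carbon bonded to C3. In the 3-furyl member, the ring oxygen stands one ring carbon away from that carbon.

Either member's reaction energy is a difference between the separate, relaxed molecules of the two sides: right-hand side less left-hand side; neither kind of energy has structures of its own: structures and harmonic frequencies are those of B3LYP-D3(BJ)/def2-SVP; reaction energies are ranked with their signs, the more negative being the lower, and not ranked at 1.0 kcal/mol or less apart; the reaction energies compared come from the single level B3LYP-D3(BJ)/def2-SVP, for the gas phase; each free energy is that of ideal gases at 1 atm and 298.15 K; both reactions split one molecule into two; the entropy gained with the new free motion enters only the free energy, with a minus sign.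

In electronic energy the reaction energy of the 3-furyl member is -36.5 kcal/mol and that of the 3-nitrophenyl member -34.7 kcal/mol; the 3-furyl member's reaction energy is the lower of the two, by 1.8 kcal/mol.

The 3-furyl member's reaction energy in free energy amounts to -51.3 kcal/mol, the 3-nitrophenyl member's to -49.6 kcal/mol: a difference of 1.7 kcal/mol, and the 3-furyl member lies lower.

Subtracting the 3-furyl member's reaction energy from the 3-nitrophenyl member's gives the energy of a formal exchange: the 3-nitrophenyl member's reaction forwards, the 3-furyl member's backwards.

The 3-furyl member's reaction energy shifts by -14.8 kcal/mol between electronic energy and free energy; the 3-nitrophenyl member's shifts by -14.9 kcal/mol; the difference between the two changes by 0.1 kcal/mol, from +1.8 kcal/mol to +1.7 kcal/mol.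

Within the class (315 counted pairs from 253 reactions), the median sizes are 14.8 kcal/mol for the shift of a reaction energy and 0.4 kcal/mol for the change of a difference; in eight pairs out of ten the change stays at 0.8 kcal/mol or less; ranking is possible in electronic energy for 240 pairs: in free energy the ranking comes out the same in 216, opposite in none, too close to call in 24; this pair is part of that count.

Given a further pair from this class, carry the difference in electronic energy over unchanged; eight times out of ten the difference in free energy lies within 0.8 kcal/mol of that; of the 240 ranked pairs the ranking survives in 216; for a single reaction energy the median shift is 14.8 kcal/mol, two times the difference's 0.4 kcal/mol or more; whether the harmonic treatment is right in itself, these counts do not say.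

Carried over unchanged, this pair's difference would be off by 0.1 kcal/mol, within the 0.8 kcal/mol allowed; and the 3-furyl member keeps the lower reaction energy from electronic energy to free energy.

How often such an estimate holds was counted on some computed cases of the class; for further cases it may hold less often.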